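The methyl member: `C[C:5]#[N+:1][O-:2].C/[CH:8]=[N:6]/c1ccccc1>>C[C:5]1=[N:1][O:2][C@H:8](C)[N:6]1c1ccccc1`

The trifluoromethyl member: `FC(F)(F)[C:5]#[N+:1][O-:2].C/[CH:8]=[N:6]/c1ccccc1>>C[C@@H:8]1[O:2][N:1]=[C:5](C(F)(F)F)[N:6]1c1ccccc1`

One class holds both reactions shown: taken from left to right as drawn, either one is a 1,3-dipolar cycloaddition of a nitrile oxide to an imine.

One group is swapped and the rest of the drawing stays put: the methyl member has a methyl group on C5, and the trifluoromethyl member has a trifluoromethyl group there. On the left-hand side of each reaction are two separate molecules. One is the nitrile oxide, a straight run of C5, N1 and O2, with a formal plus charge on N1 and a formal minus charge on O2. The other is the imine, with C8 double-bonded to N6, a methyl group on C8 and a phenyl ring on N6. On the right-hand side of each reaction is a single neutral molecule built on a five-membered ring of C5, N1, O2, C8 and N6.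

The ring is closed by two new bonds, C5-N6 and O2-C8. No connection between two atoms is lost outright. C5-N1 drops from a triple to a double bond, and N6-C8 drops to a single bond.

The swapped group is bonded to C5 on both sides: to the nitrile oxide carbon on the left, and to the ring carbon between N1 and N6 on the right. That places it directly on an atom whose bonds change. O2 and C8, the atoms of the other new bond, each stand two bonds from C5 in the ring.

In the solvent model no structure is relaxed again: reactants and products stand as optimised in the gas phase; right-hand side less left-hand side, taken between the separate, relaxed molecules of the two sides: that is either member's reaction energy; lower means further towards the negative; at 1.0 kcal/mol or less apart, two reaction energies are too close to call; the level B3LYP-D3(BJ)/def2-SVP and electronic energy are common to the four reaction energies.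

For the reaction energy in the gas phase the calculation returns -39.7 kcal/mol for the methyl member and -43.3 kcal/mol for the trifluoromethyl member, so that the trifluoromethyl member lies 3.6 kcal/mol lower.

In a conductor-like polarizable continuum model of toluene, -39.0 kcal/mol is computed as the reaction energy of the methyl member, -43.4 kcal/mol as that of the trifluoromethyl member: the trifluoromethyl member is lower in reaction energy by 4.4 kcal/mol.

On paper, the trifluoromethyl member's reaction forwards and the methyl member's backwards add up to an exchange, whose energy is the trifluoromethyl member's reaction energy less the methyl member's.

Between the gas phase and the conductor-like model of toluene the shifts in reaction energy are +0.7 kcal/mol for the methyl member, -0.1 kcal/mol for the trifluoromethyl member; the difference was -3.6 kcal/mol and becomes -4.4 kcal/mol: a change of 0.8 kcal/mol.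

For 79 pairs from 66 reactions of the class, by size, reaction energies shift by 0.4 kcal/mol in the median and differences change by 0.4 kcal/mol; eight in ten differences change by no more than 0.8 kcal/mol; a lower member can be named in the gas phase in 66 pairs: in the conductor-like model of toluene the same member is lower in 65, the other in none, and the call is too close in 1; this pair was itself counted.

If a further pair from the class is to be judged, the difference in the gas phase is kept as the estimate in the conductor-like model of toluene, with 0.8 kcal/mol either way covering eight cases out of ten; of the 66 ranked pairs the ranking survives in 65; single reaction energies are shifted no more than differences in this class: 0.4 kcal/mol against 0.4 kcal/mol in the median; the accuracy of the continuum model is not what these counts test.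

Held against that rule, this pair's difference changes by 0.8 kcal/mol, within the rule's 0.8 kcal/mol; in the gas phase as in the conductor-like model of toluene, the lower reaction energy belongs to the trifluoromethyl member.

How often such an estimate holds was counted on some computed cases of the class; for further cases it may hold less often.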